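At the reactant end of the path the bonds stand as drawn on the left of this scheme: `C[C:5]#[N+:1][N-:10]/[CH:8]=[C:6](/C1CCC1)[CH3:9]>>C/[CH:5]=[N:1]/[N:10]=[CH:8]\[C:6](C1CCC1)=[CH2:9]`.

I read the left side along the chain. C5 carries a methyl group and is triply bonded to N1. N1 has the formal plus charge and is bonded to N10, which has the formal minus charge. N10 is bonded to C8, and C8 is doubly bonded to C6. C6 carries a cyclobutane ring and the methyl carbon C9, and H9 is one of the three hydrogens on C9.

On the right, the former H9 sits on C5, which keeps its methyl group and has a double bond to N1. N1 is singly bonded to N10, N10 is doubly bonded to C8, C8 is singly bonded to C6, and C6 is doubly bonded to C9, now a methylene end. The cyclobutane ring stays on C6, and the formal charges are gone.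

One bond forms, H9-C5, and one breaks, H9-C9. C5 and C9 stand at the two ends of a chain of six atoms. Along that chain, C9-C6 rises to a double bond, C8-N10 rises to a double bond, and C6-C8 drops to a single bond. N1-C5 is drawn triple on the left and double on the right.

As drawn, from left to right, this step is a [1,6] shift of hydrogen from a methyl group, cis to the dipole on the far carbon of the vinyl group, to the nitrile carbon of an N-vinyl nitrile imine, giving an azine. This shift is one of two rival steps of this nitrile imine, and this calculation does not show it to beat the other, ring closure to a 4H-pyrazole.

Numbers come next, and one convention covers them: unless the sentence names something else, read every energy as electronic energy at B3LYP-D3(BJ)/def2-SVP in the gas phase and every barrier as measured from the minimum at the reactant end of the path. Bonds are counted this way: the charges are IAO charges and the bond orders are of Wiberg's kind, in the IAO basis.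

Take H9, on its way from C9 to C5: 28% of the way along the stretch of the path in which the bonds change, the electronic energy at B3LYP-D3(BJ)/def2-SVP in the gas phase lies 14.4 kcal/mol above the minimum at the reactant end of the path; H9-C5 measures 1.72 Å (bond order 0.12), H9-C9 measures 1.13 Å (0.82).

Where does the transition state lie? The transition state comes at 52% of the stretch of the path in which the bonds change.

How high does it stand? The climb comes out as a 20.6 kcal/mol barrier at B3LYP-D3(BJ)/def2-SVP in the gas phase, in electronic energy, above the minimum at the reactant end of the path. Right beside it stands a 22.5 kcal/mol barrier at ωB97M-V/def2-TZVP//B3LYP-D3(BJ)/def2-SVP in the gas phase, in electronic energy, above the minimum at the reactant end of the path.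

How far have H9-C9 and H9-C5 changed at the transition state? The two forming and breaking bonds have made 48% of their change in bond order at the transition state, on average: by that measure (under 40% early, over 60% late) it is central; where it lies on the way, in per cent of the stretch, is another measure.

Back to H9 and its two carbons, C9 and C5: 52% of the way along the stretch of the path in which the bonds change, the electronic energy at B3LYP-D3(BJ)/def2-SVP in the gas phase lies 20.6 kcal/mol above the minimum at the reactant end of the path; H9-C5 measures 1.37 Å (bond order 0.43), H9-C9 measures 1.35 Å (0.49).

The path goes on beyond the point at 52% of that stretch: the energy there is still 42.5 kcal/mol above the minimum at the product end of the path. The whole step comes out with a -21.9 kcal/mol reaction energy at B3LYP-D3(BJ)/def2-SVP in the gas phase, in electronic energy, between the minima at the two ends of the path.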